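`Cc1cn(C)[n:3][cH:10]1>>Cc1[cH+]n(C)[nH:3][c-:10]1` is the first reaction and `N[c:5]1[nH][cH:8][c:4](O)[n:1]1>>N[C@@:5]12N[C@@H:8]1[C:4](O)=[N:1]2` is the second reaction. A hydrogen hop from carbon to the neighbouring nitrogen in a dimethylpyrazole, against a carbon-carbon closure across the ring of an aminohydroxyimidazole: how close do the two barriers lie in electronic energy, and which one is the higher in free energy?

Notes to self, structures before anything else. The starting molecule of the first reaction, `Cc1[cH:10][n:3]n(C)c1`, is a pyrazole: a five-membered ring with two nitrogens side by side and three carbons. One nitrogen carries a methyl group. The other nitrogen is N3, and it carries nothing outside the ring. A second methyl group stands on the ring carbon that has no nitrogen neighbour. C10 lies between N3 and that methyl-bearing carbon, and it holds H10. The remaining ring carbon, next to the methylated nitrogen, holds the other ring hydrogen. Only two bonds change in the pyrazole: C10-H10 breaks and N3-H10 forms. C10 and N3 are direct neighbours in the ring, and H10 goes from one atom to the atom next door. The product `Cc1[cH+]n(C)[nH:3][c-:10]1` keeps the ring and both methyl groups. New in it are a hydrogen on N3, a C10 with no hydrogen and a formal negative charge, and a formal positive charge drawn on the ring carbon next to the methylated nitrogen. Both ring nitrogens now carry something outside the ring, one a methyl group and one H10.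

The starting molecule of the second reaction, `N[c:5]1[n:1][c:4](O)[cH:8][nH]1`, is an imidazole: again a five-membered ring with two nitrogens and three carbons, but here one carbon stands between the nitrogens. That carbon is C5, and it bears an amino group. Going round from C5 comes the ring nitrogen with its own hydrogen, then C8 with one hydrogen, then C4 with a hydroxyl group, then N1, which is bonded back to C5. C5 and C8 share no bond at the start; both are attached to the hydrogen-bearing ring nitrogen. In the imidazole, C5-C8 forms, and no bond breaks. In the same step C4-C8 drops to a single bond, N1-C4 rises to a double bond and C5-N1 drops to a single bond. The new bond divides the old ring into two fused rings that share it: a three-membered one made of two carbons and the hydrogen-bearing nitrogen, and a four-membered one that holds the hydroxyl carbon and the other nitrogen. C5 and C8 are drawn as stereocentres in `N[C@@:5]12N[C@@H:8]1[C:4](O)=[N:1]2`, and no formal charge appears anywhere in it. The amino group, the hydroxyl group and every hydrogen stay on the atoms where they began.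

Alike, read off the drawings: each reaction starts from a five-membered ring of three carbons and two nitrogens, and each turns one molecule into an isomer of itself. Unlike: the nitrogens are adjacent in one ring and separated in the other; the substituents are two methyl groups here, an amino and a hydroxyl group there; one product keeps its single ring and is drawn with two formal charges, the other is a bicycle drawn with none; one reaction moves a hydrogen, the other rearranges the skeleton. For the bookkeeping, in the first reaction a hydrogen is among the atoms whose bonds form or break, in the second reaction none is; both start from one molecule and end as one.

Each barrier is counted from the minimum at the reactant end of the path; all stand at ωB97M-V/def2-TZVP on geometries from B3LYP-D3(BJ)/def2-SVP in the gas phase. Zero-point and thermal terms come from a frequency calculation at B3LYP-D3(BJ)/def2-SVP, at 298.15 K. For the first reaction, in kcal/mol: 79.9 in electronic energy, 75.9 with zero-point energy, 76.0 as an enthalpy, 75.8 as a free energy (harmonic, 1 atm), 75.8 as a free energy (low modes after Grimme, 1 M). The barrier of the second reaction, kind by kind, in kcal/mol: 79.0 (electronic energy), 77.0 (with zero-point energy), 76.8 (enthalpy), 77.1 (free energy, harmonic, 1 atm), 77.2 (free energy, low modes after Grimme, 1 M). Moving the standard state from 1 atm to 1 M leaves both free-energy barriers as they are: in each reaction one species goes in and one saddle point comes out. Apart from the standard state, the last step moves the first reaction's barrier by about 0.0 and the second's by about 0.0 kcal/mol: the low modes' treatment after Grimme.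

Back to the opening question on the hydrogen hop and the ring closure: in electronic energy the two barriers lie within 1.0 kcal/mol of each other; in free energy (low modes after Grimme, 1 M) the second reaction's is the higher by 1.4 kcal/mol. Set beside other hops of a hydrogen from carbon to nitrogen, the first reaction's zero-point step, -4.0 kcal/mol, lies between the first and the last tenth of the 624 reactions from one molecule, where a hydrogen goes from carbon to nitrogen: median -3.9, first and last tenth -4.9 and -3.1 kcal/mol. For the imidazole closure, where every hydrogen keeps its place, the second reaction's zero-point step, -2.0 kcal/mol, lies between the first and the last tenth of the 5,257 reactions from one molecule with no hydrogen among the atoms whose bonds form or break: median -1.9, first and last tenth -3.3 and -0.8 kcal/mol. Pyrazole and imidazole side by side: zero-point energy shifts the first reaction's barrier by -4.0 and the second reaction's by -2.0 kcal/mol; 2.0 kcal/mol lies between the two steps, and the lower one is the first reaction's. Counting bonds to hydrogen off the drawings, with two methyl groups and two ring hydrogens in the pyrazole, and an amino group, a ring nitrogen, a ring carbon and a hydroxyl group in the imidazole: above 2,500 cm-1 the first reaction has eight modes in the reactant and seven at the saddle point, the second five and five; in both the first count equals the number of bonds to hydrogen atoms. The bond C10-H10 breaks in the pyrazole, and in the computed split the modes above 2,500 cm-1 move the first reaction's barrier by -4.6 and the second's by -0.4 kcal/mol: the first reaction's part is the lower by 4.2 kcal/mol; all other modes together move the first's by +0.6 and the second's by -1.6 kcal/mol. Across pairs of a hydrogen hop and a skeletal closure, the zero-point step is the lower where a hydrogen is among the atoms whose bonds form or break, as in 79 of 100 pairs of this kind. The modes above 2,500 cm-1 are the stretches of the bonds to hydrogen; in the first reaction the hydrogen whose bond breaks has no such stretch at the saddle point, and that stretch's zero-point energy comes off the barrier.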